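What is actually given at the start? Two molecules, and the same two on both paths: the diene `C/[CH:4]=[CH:8]/[CH:5]=[CH:7]/C` and the aldehyde `CC(=O)OC[CH:1]=[O:9]`. The difference between the paths has to be located with care, and the drawn reactions are the place to look. One path is drawn as `C/[CH:4]=[CH:8]/[CH:5]=[CH:7]/C.CC(=O)OC[CH:1]=[O:9]>>CC(=O)OC[C@@H:1]1[C@H:4](C)[CH:8]=[CH:5][C@H:7](C)[O:9]1`, with the product `CC(=O)OC[C@H]1O[C@@H](C)C=C[C@H]1C`; it goes by the name endo. The other is drawn as `C/[CH:4]=[CH:8]/[CH:5]=[CH:7]/C.CC(=O)OC[CH:1]=[O:9]>>CC(=O)OC[C@H:1]1[C@H:4](C)[CH:8]=[CH:5][C@H:7](C)[O:9]1`, with the product `CC(=O)OC[C@@H]1O[C@@H](C)C=C[C@H]1C`; it goes by the name exo.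

Are different bonds made? Reading the labels atom by atom, no. On each path C4-C1 forms and C7-O9 forms: the aldehyde carbon C1 joins the diene end C4, and the aldehyde oxygen O9 joins the other diene end C7. C8-C5 rises to a double bond. C4-C8 drops to a single bond, and so does C5-C7. C1-O9, the carbonyl bond of the aldehyde, drops to a single bond as well. The ring that closes holds O9, C1, C4, C8, C5 and C7: six atoms, one of them oxygen. The methyl groups stay on C4 and C7, and the acetoxymethyl group stays on C1. The list of bonds, then, is one list for both paths.

What remains is arrangement. The two products are written alike at C4 and at C7 and differ in configuration at C1. The names endo and exo refer to the acetoxymethyl group.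

A drawing leaves several things open. How high is each barrier? Does any gap between the barriers come with a difference in how far the new bonds have formed, or in the charges on the reacting atoms? Where on the path does each transition state stand? And do the energies of the products separate the paths as well?

Heights mean nothing until their terms are fixed, and here energies are given in electronic energy at ωB97M-V/def2-TZVP//B3LYP-D3(BJ)/def2-SVP in the gas phase and a barrier is counted from the separated molecules, unless something else is named. On those terms the two paths can be read against each other: going from the exo path to the endo path lowers the barrier in electronic energy above the separated molecules at ωB97M-V/def2-TZVP//B3LYP-D3(BJ)/def2-SVP in the gas phase by 2.3 kcal/mol, from 24.1 kcal/mol to 21.8 kcal/mol. The verdict, then: the endo path is favoured over the exo path, of the paths computed.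

A gap is one number, and the next thing to ask about is the reacting atoms at the two transition states. Two terms need defining for that: by bond order is meant the Wiberg bond order in the IAO basis, by charge the IAO charge, at B3LYP-D3(BJ)/def2-SVP. Has each new bond come as far on the endo path as on the exo path, and do C4, C7, C1 and O9 carry the same charges on both? The two paths are about the same in the share of its change in bond order that C4-C1 has made, the share of its change in bond order that C7-O9 has made, the charge on C4, the charge on C7, the charge on C1 and the charge on O9, all at the transition state.

And the place of the saddle points along the paths? The transition state is central in both paths.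

The drawn difference at C1 carries over to the products, and the question there is whether the energies of those two products part. The endo product comes with a reaction energy on the endo path of -28.5 kcal/mol in electronic energy between the separate, relaxed molecules of the two sides at ωB97M-V/def2-TZVP//B3LYP-D3(BJ)/def2-SVP in the gas phase. The exo product comes with a reaction energy on the exo path of -28.0 kcal/mol in electronic energy between the separate, relaxed molecules of the two sides at ωB97M-V/def2-TZVP//B3LYP-D3(BJ)/def2-SVP in the gas phase. Set side by side, the reaction energy in electronic energy between the separate, relaxed molecules of the two sides at ωB97M-V/def2-TZVP//B3LYP-D3(BJ)/def2-SVP in the gas phase on the exo path, -28.0 kcal/mol, and that on the endo path, -28.5 kcal/mol, are about the same.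

One question remains for a sceptic: how does the gap read at the level of the geometries? The barrier in electronic energy above the separated molecules at B3LYP-D3(BJ)/def2-SVP in the gas phase on the exo path, 18.9 kcal/mol, is higher than that on the endo path, 17.1 kcal/mol.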